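`CC[N+:8]([B-:6](Cl)(Cl)[CH2:9][CH:5]=[CH2:1])=[CH2:2]`

Notes to self on a single step. Bonds to make and break: C1-C2 has to form and C9-B6 has to break, in `CC[N+:8]([B-:6](Cl)(Cl)[CH2:9][CH:5]=[CH2:1])=[CH2:2]>>CC[N:8]([B:6](Cl)Cl)[CH2:2][CH2:1][CH:5]=[CH2:9]`. As drawn, from left to right, this step is a transfer of the allyl group from boron to the imine carbon within the adduct of an allylborane with an imine, over a ring of six, giving an aminoborane.

Reading the left side atom by atom. B6 carries two chlorines, N8 and the carbon C9. From C9 the chain runs on to C5 and then to C1, and C1-C5 is the double bond of the allyl group, with C1 as its methylene end. N8 carries an ethyl group, B6 and C2, and N8-C2 is drawn double, with C2 as a methylene end as well. Formal charges on the left: plus on N8, minus on B6. On the right neither charge is drawn. B6 there holds its two chlorines and N8 alone, and the chain runs from N8 through C2, C1 and C5 to C9.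

Bookkeeping for the rest: C5-C9 rises to a double bond, C1-C5 drops to a single bond, N8-C2 drops to a single bond. Going round C1, C5, C9, B6, N8, C2 gives the six atoms of the ring at the transition state, and the calculation has that ring as a chair.

Conventions for the numbers. What follows is electronic energy at B3LYP-D3(BJ)/def2-SVP in the gas phase, with each barrier counted from the minimum at the reactant end of the path, wherever nothing else is named. The bond orders are of Wiberg's kind, in the IAO basis.

The path runs in one stage. Where does the transition state lie in the stretch of the path that carries these bond changes? 40% of the stretch of the path in which the bonds change lies before the transition state. The bonds to read at that place are C1-C2 and C9-B6. In the calculation, at 40% of the stretch of the path in which the bonds change, the electronic energy at B3LYP-D3(BJ)/def2-SVP in the gas phase is 6.6 kcal/mol above the minimum at the reactant end of the path, with C1-C2 at 2.01 Å (bond order 0.49), C9-B6 at 1.80 Å (0.64). The climb to this saddle point comes out as a 6.6 kcal/mol barrier in electronic energy above the minimum at the reactant end of the path at B3LYP-D3(BJ)/def2-SVP in the gas phase. Next to that stands a 9.3 kcal/mol barrier in electronic energy above the minimum at the reactant end of the path at ωB97M-V/def2-TZVP//B3LYP-D3(BJ)/def2-SVP in the gas phase.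

How far have those two bonds moved at the saddle point? The two forming and breaking bonds have made 38% of their change in bond order at the transition state, on average: by that measure (under 40% early, over 60% late) it is early; where it lies on the way, in per cent of the stretch, is another measure. Do they change together or one after the other? Along the path C1-C2 changes before C9-B6. Their own marks on the stretch: C1-C2 is half changed at 41% of the stretch of the path in which the bonds change, and C9-B6 is half changed at 57% of that stretch.

Next stop on the stretch, with the eye on C9-B6: at 99% of the stretch of the path in which the bonds change, the electronic energy at B3LYP-D3(BJ)/def2-SVP in the gas phase is 14.0 kcal/mol below the minimum at the reactant end of the path, with C1-C2 at 1.56 Å (bond order 0.96), C9-B6 at 2.61 Å (0.07). The point at 99% of that stretch is not the path's end: its energy stands 6.4 kcal/mol above the minimum at the product end of the path. The calculation finds a reaction energy of -20.4 kcal/mol in electronic energy between the minima at the two ends of the path at B3LYP-D3(BJ)/def2-SVP in the gas phase.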